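`O=[S@:5]1[O:4][CH2:6][CH:7]=[CH:3][C@@H:1]1c1ccc(Br)cc1>>O=[S:5]=[O:4].Brc1ccc(/[CH:1]=[CH:3]/[CH:7]=[CH2:6])cc1`

`COC[C@@H:1]1[CH:3]=[CH:7][CH2:6][O:4][S@:5]1=O>>COC/[CH:1]=[CH:3]/[CH:7]=[CH2:6].O=[S:5]=[O:4]`

Read from left to right, both reactions drawn here are of one class: each is a retro-hetero-Diels-Alder loss of sulfur dioxide from a sultine to a diene.

The single change between the two structures is the group on C1. In the 4-bromophenyl member this group is a benzene ring, bonded to C1 through the carbon opposite the bromine; in the methoxymethyl member it is a methylene carbon bonded to C1 and carrying a methoxy oxygen. Each reactant contains a six-membered ring of C1, C3, C7, C6, O4 and S5. S5 bears a doubly bonded oxygen outside the ring, C3 and C7 share the ring's double bond, and C6 is a methylene carbon. Both reactions open this ring at two places: C1-S5 breaks and C6-O4 breaks. In the same step, C1-C3 rises to a double bond, C3-C7 drops to a single bond, C7-C6 rises to a double bond and O4-S5 rises to a double bond. The changed group stands on C1 itself, an atom that loses a bond, and none of its atoms belongs to the ring. The products of each member are sulfur dioxide, which holds S5 and O4, and a diene running through C1, C3, C7 and C6. C6 is the methylene end of this diene, C1 bears the member's group, and the C1-C3 double bond is drawn trans.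

The energies at both levels rest on the geometries optimised at B3LYP-D3(BJ)/def2-SVP; which barrier is the lower is said only for gaps over 1.0 kcal/mol; for either member a barrier is the height above the reactant at its lowest located minimum; every barrier below is an electronic energy in the gas phase.

The 4-bromophenyl member comes to a barrier of 16.9 kcal/mol at B3LYP/def2-SVP, the methoxymethyl member to one of 20.4 kcal/mol; the 4-bromophenyl member's is the lower by 3.5 kcal/mol.

For the 4-bromophenyl member the barrier at B3LYP-D3(BJ)/def2-SVP is 17.7 kcal/mol, for the methoxymethyl member it is 20.7 kcal/mol; the gap is 3.0 kcal/mol, and the lower barrier is the 4-bromophenyl member's.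

The change from B3LYP/def2-SVP to B3LYP-D3(BJ)/def2-SVP moves the 4-bromophenyl member's barrier by +0.8 kcal/mol and the methoxymethyl member's by +0.3 kcal/mol: the gap (the methoxymethyl member's barrier less the 4-bromophenyl member's) goes from +3.5 kcal/mol to +3.0 kcal/mol and so moves by 0.5 kcal/mol.

For the 240 pairs counted in this class, which 221 reactions make up, a single barrier moves by a median of 0.4 kcal/mol, the gap of a pair by a median of 0.2 kcal/mol, signs left aside; eight of ten gaps keep within 0.6 kcal/mol; counted over the 113 pairs whose gap is called at B3LYP/def2-SVP: the same order at B3LYP-D3(BJ)/def2-SVP in 105, the other order in none, too close to call in 8; this pair is among those counted.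

For a further pair of this class, the gap at B3LYP/def2-SVP carries over to B3LYP-D3(BJ)/def2-SVP as it is, within 0.6 kcal/mol in eight cases of ten; a barrier by itself moves by 0.4 kcal/mol in the median, at least twice as far as a gap (0.2 kcal/mol); these numbers leave aside how near either level comes to the truth.

This pair's own move of the gap, 0.5 kcal/mol, lies within the 0.6 kcal/mol of eight in ten; and the order stands: the lower barrier is the 4-bromophenyl member's at B3LYP/def2-SVP and at B3LYP-D3(BJ)/def2-SVP.

How often such an estimate holds was counted on some computed cases of the class; for further cases it may hold less often.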